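Notes to self on this one. What the forecaster could see: the structures, the list of bonds that change, the level, the medium and what was asked. What it could not see: any number from the calculation.

The step as drawn: `O=[c:7]1[o:5][n:3][c:6](-[c:8]2cccc(OC(F)(F)F)c2)[o:1]1>>O=[C:7]=[O:5].FC(F)(F)Oc1ccc[c:8]([N:3]=[C:6]=[O:1])c1`.

As drawn, from left to right, this step is a loss of carbon dioxide from a dioxazolone to an isocyanate (the Lossen type).

Reading the reactant comes next. It holds a five-membered ring. Going round it, C7 is bonded to O5, O5 to N3, N3 to C6, C6 to O1, and O1 back to C7. C7 also carries the exocyclic oxygen of the carbonyl group. C6 carries the aryl ring through C8, and the trifluoromethoxy group stands meta to C8 on that ring. Three bonds break: C8-C6, N3-O5 and C7-O1. One forms: C8-N3. So the aryl ring moves from C6 to N3, C7 and O5 leave as carbon dioxide with the exocyclic oxygen, and N3, C6 and O1 stay with the aryl ring in the isocyanate.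

The forecaster reasoned that losing carbon dioxide and making the cumulated isocyanate would give a strong pull forward. It thought that splitting into two fragments would also help keep the barrier down. It judged that the meta trifluoromethoxy group would raise the barrier by a small amount. For the saddle point, the forecaster expected the bonds that break to have gone a good part of the way, with the new bond only partly made. The forecaster pictured the aryl ring bridging C6 and N3 and guessed a length for each of C7-O1 and C8-N3. It concluded that the transition state would be central.

Now the height of the climb. The level is M06-2X/def2-TZVP//B3LYP-D3(BJ)/def2-SVP in the gas phase and the energies are given in electronic energy, unless something else is named; a barrier is counted from the minimum at the reactant end of the path. The barrier in electronic energy above the minimum at the reactant end of the path in the gas phase, always with the saddle point and the minima on both sides as optimised at B3LYP-D3(BJ)/def2-SVP, comes to 42.5 kcal/mol at B3LYP-D3(BJ)/def2-SVP, 41.9 kcal/mol at B3LYP/6-31G(d), 47.1 kcal/mol at M06-2X/6-311+G(d,p), 46.0 kcal/mol at ωB97X-D/def2-TZVP and 49.8 kcal/mol at M06-2X/def2-TZVP. The blind forecast of 32.0 kcal/mol for the barrier in electronic energy above the minimum at the reactant end of the path at M06-2X/def2-TZVP//B3LYP-D3(BJ)/def2-SVP in the gas phase was 17.8 kcal/mol too low.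

Between the two ends of the path, the calculation gives a -42.9 kcal/mol reaction energy in electronic energy between the minima at the two ends of the path at M06-2X/def2-TZVP//B3LYP-D3(BJ)/def2-SVP in the gas phase.

Next, a check on the medium with two continuum models. Going from the gas phase to the SMD (solvation model based on density) continuum model of acetonitrile at B3LYP-D3(BJ)/def2-SVP, in electronic energy, moves the barrier, counted from the minimum at the reactant end of the path, by 0.2 kcal/mol, which counts as about the same. Going from the gas phase to the SMD (solvation model based on density) continuum model of toluene at B3LYP-D3(BJ)/def2-SVP, in electronic energy, moves the barrier, counted from the minimum at the reactant end of the path, by 0.0 kcal/mol, which counts as about the same.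

On to the geometry, starting with the new bond. The optimised structures have a C8-N3 distance of 1.39 Å at the product end of the path and a C8-N3 distance of 2.16 Å at the transition state. The forecast of 2.15 Å for C8-N3 was 0.01 Å too short, which counts as a hit.

The ring bond from C7 to O1 shows a C7-O1 distance of 1.38 Å at the reactant end of the path and then a C7-O1 distance of 2.18 Å at the transition state. The forecast of 1.95 Å for C7-O1 was 0.23 Å too short.

That leaves two bonds on the list. The ring bond between the nitrogen and O5 has an N3-O5 distance of 1.40 Å at the reactant end of the path and then an N3-O5 distance of 1.92 Å at the transition state. The bond that ties the aryl ring to C6 has a C8-C6 distance of 1.46 Å at the reactant end of the path and then a C8-C6 distance of 1.53 Å at the transition state.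

How far has each bond come at the saddle point? The charges are IAO charges and the bond orders are of Wiberg's kind, in the IAO basis, at B3LYP-D3(BJ)/def2-SVP. The oxygen atoms are worth a look here: the calculation has O1 with a charge of -0.30 e at the reactant end of the path, then O1 with a charge of -0.47 e at the transition state. Its partner in the departing fragment has O5 with a charge of -0.21 e at the reactant end of the path, then O5 with a charge of -0.29 e at the transition state. The two bonds on the way to double bonds stand at a C6-O1 bond order of 1.52 and an O5-C7 bond order of 1.68.

At C8, C8-N3 has covered 14% of the way to its product bond order, and C8-C6 has covered 20% of the way to its product bond order. On the ring side, N3-O5 has covered 65% of the way to its product bond order, and C7-O1 has covered 82% of the way to its product bond order. The four forming and breaking bonds have made 45% of their change in bond order on average. Alongside that stands a synchronicity of 0.59 at the transition state. The blind forecast that the transition state would be central holds: the transition state is central.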